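I start with what is drawn. The reactant is `CC(C)C(=O)C[Si](C)(C)C`, with labels `CC(C)[C:6](=[O:4])[CH2:5][Si:9](C)(C)C`. C6 is a carbonyl carbon. It carries O4, an isopropyl group and the methylene carbon C5. C5 carries Si9, and Si9 carries three methyl groups. The product is `[CH2:5]=[C:6]([O:4][Si:9](C)(C)C)C(C)C`. There the silyl group sits on O4, and C5 is a terminal methylene carbon.

I list the changes. Si9-O4 forms. Si9-C5 breaks. C5-C6 rises to a double bond. C6-O4 drops to a single bond. Nothing enters the molecule and nothing leaves it. The silyl group moves from one end of the three-atom unit C5, C6, O4 to the other end.

What would one expect from the structures alone? The forecaster reasoned that silicon tolerates a fifth neighbour well, so the shift should go through a single transition state with no intermediate. It reasoned that the oxygen would bind to silicon while the carbon had not yet let go, so the bond to oxygen should change before the bond to carbon. The forecaster argued that the bond to oxygen is the stronger one, and it expected the transition state to sit midway. The forecaster thought that the four-centre arrangement would be costly, and that the silicon would have to give up a good bond to carbon while the new bond was still incomplete. From that it guessed its barrier.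

Now I walk the path. I need conventions before any number. For the energies, energies are given in electronic energy at B3LYP-D3(BJ)/def2-SVP in the gas phase, unless something else is named, and a barrier is counted from the minimum at the reactant end of the path. For the bonding, the charges are IAO charges and the bond orders are of Wiberg's kind, in the IAO basis.

I begin at the reactant end and look at the two bonds to silicon. Where do O4 and C5 stand relative to Si9? 1% into the stretch of the path in which the bonds change, the electronic energy at B3LYP-D3(BJ)/def2-SVP in the gas phase stands at 11.5 kcal/mol above the minimum at the reactant end of the path; Si9-O4 is 2.51 Å long (bond order 0.07), Si9-C5 is 1.94 Å long (0.79).

Next I want the top of the path. Where is it? In the calculation, the transition state lies at 54% of the stretch of the path in which the bonds change. How high is it? The optimised path has a 33.3 kcal/mol barrier in electronic energy above the minimum at the reactant end of the path at B3LYP-D3(BJ)/def2-SVP in the gas phase. A single-point energy on the same geometries gives a 29.7 kcal/mol barrier in electronic energy above the minimum at the reactant end of the path at ωB97M-V/def2-TZVP//B3LYP-D3(BJ)/def2-SVP in the gas phase. As to the height, the blind forecast of 29.0 kcal/mol for the barrier in electronic energy above the minimum at the reactant end of the path at B3LYP-D3(BJ)/def2-SVP in the gas phase came out 4.3 kcal/mol too low.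

How do the two bonds to silicon compare at the top? Si9-C5 and Si9-O4 are about equally far along at the transition state. I also check the midpoints of the two changes. Si9-O4 reaches half of its change at 52% of the stretch of the path in which the bonds change. Si9-C5 reaches half of its change at 51% of that stretch. On the sequence: the blind forecast that Si9-O4 would change before Si9-C5 along the path stays open: the calculation does not settle it.

I move past the top, toward the product. Again I watch the same two bonds on Si9. 76% into the stretch of the path in which the bonds change, the electronic energy at B3LYP-D3(BJ)/def2-SVP in the gas phase stands at 25.8 kcal/mol above the minimum at the reactant end of the path; Si9-O4 is 1.84 Å long (bond order 0.59), Si9-C5 is 2.53 Å long (0.11).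

Two questions remain. Regarding the place of the saddle point, the blind forecast that the transition state would be central holds: judged by how far the bond changes have come, the transition state is central. The forecast that the path would run in one stage holds: the path runs in one stage.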